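`C[B:4](C)[C@H:6]1[CH:8]=[CH:3][CH:9]=[C:5]1Br>>C[B:4](C)[C@@H:8]1[CH:6]=[C:5](Br)[CH:9]=[CH:3]1`

`CC(C)[C:5]1=[CH:9][CH:3]=[CH:8][C@H:6]1[B:4](C)C>>CC(C)[C:5]1=[CH:6][C@H:8]([B:4](C)C)[CH:3]=[CH:9]1`

Each of the two reactions drawn here, read from left to right, is a [1,5]-sigmatropic shift of a boryl group around a cyclopentadiene ring.

What stays the same in both: the ring and the boryl group. Each reactant is a cyclopentadiene, a five-membered carbon ring with two double bonds and one saturated ring carbon, and that saturated carbon carries a hydrogen and a dimethylboryl group. The labels match in the bromo member and the isopropyl member, so the changes can be written once. In each reactant the saturated carbon is C6, and the double bonds are C8-C3 and C9-C5. B4 bonds to C8, a ring neighbour of C6: B4-C8 forms and B4-C6 breaks. Around the ring, C6-C5 rises to a double bond and C3-C9 rises to a double bond, while C8-C3 drops to a single bond and C9-C5 drops to a single bond. The one difference between the members is the group on C5: a bromine atom in the bromo member, an isopropyl group in the isopropyl member. C5 neither gains nor loses a bond to boron; it is the other ring neighbour of C6, the atom that loses B4, and C6 stands between it and C8. Each product is again a cyclopentadiene, an isomer of its reactant, with the boryl group and a hydrogen on C8 and the varied group still on C5.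

A gap is called only where it is larger than 1.0 kcal/mol; a barrier means, for both members, the height above the reactant at its lowest located minimum; the numbers compared are electronic energies at B3LYP-D3(BJ)/def2-SVP; one set of geometries, from the gas phase, serves both media.

The barriers in the gas phase are 4.7 kcal/mol for the bromo member and 3.6 kcal/mol for the isopropyl member, a gap of 1.1 kcal/mol with the isopropyl member as the lower.

The bromo member's barrier stands at 4.8 kcal/mol and the isopropyl member's at 3.7 kcal/mol in a conductor-like polarizable continuum model of toluene: the two lie 1.1 kcal/mol apart, and the isopropyl member has the lower barrier.

Between the gas phase and the conductor-like model of toluene the two barriers move by +0.1 kcal/mol (the bromo member) and +0.1 kcal/mol (the isopropyl member): taken as the isopropyl member's barrier less the bromo member's, the gap is -1.1 kcal/mol before the change and after, the same to the tenth.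

Taking the counted pairs of the class together, 71 pairs of 53 reactions, 0.1 kcal/mol is the median size of a barrier's move and 0.1 kcal/mol that of a gap's; eight of ten gaps move by 0.4 kcal/mol or less; the order that is called in the gas phase, in 45 pairs, stands in the conductor-like model of toluene in 42, is turned round in none and is too close to call in 3; this pair is among those counted.

Should a further pair of this class come up, what the gap is in the gas phase serves as the estimate in the conductor-like model of toluene, and eight of ten stay within 0.4 kcal/mol of that; a barrier by itself moves by 0.1 kcal/mol in the median, no further than a gap (0.1 kcal/mol); none of these numbers says how accurate the continuum model is.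

This pair's gap moves by 0.0 kcal/mol, within the allowance of 0.4 kcal/mol; the order of the two holds, with the isopropyl member the lower in the gas phase as in the conductor-like model of toluene.

How often such an estimate holds was counted on some computed cases of the class; for further cases it may hold less often.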